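Note to self, start with what sits at the reacting atoms in `COCC[CH2:7][C:3](C)(C)[S@:4](C)=[O:6]>>COCC[CH:7]=[C:3](C)C.C[S:4][OH:6]`. As drawn, from left to right, this step is a sulfoxide syn elimination. In the reactant `COCC[CH2:7][C:3](C)(C)[S@:4](C)=[O:6]`, C3 carries two methyl groups and is bonded to both S4 and C7. S4 is the sulfoxide sulfur, a stereocentre as drawn, with a methyl group and O6 on it. C7 is a methylene carbon: it holds H7, one other hydrogen, and a two-carbon chain ending in a methoxy group. H7 passes from C7 to O6, so C7-H7 breaks and H7-O6 forms. C3-S4 breaks in the same step, and C7-C3 rises to a double bond. The sulfur-oxygen bond is drawn double on the left and single on the right. Two molecules come out: the alkene `COCC[CH:7]=[C:3](C)C`, with both methyl groups on C3 and the chain on C7, and the sulfenic acid `C[S:4][OH:6]`, where S4 holds a methyl group and O6, and O6 holds the former H7. Every barrier is taken from the reactant at its lowest located minimum; barriers are told in electronic energy, at B3LYP-D3(BJ)/def2-SVP; no structure was relaxed in a solvent model: each such model acts on the gas-phase geometries as they are. The barrier of this step is 24.2 kcal/mol in a conductor-like polarizable continuum model of acetonitrile, 23.7 kcal/mol in the SMD (solvation model based on density) continuum model of acetonitrile; the shift with the change of model is -0.5 kcal/mol. Taking the 117 counted steps of the class together, a median shift of -0.7 kcal/mol is found, and a span of -1.0 kcal/mol to -0.4 kcal/mol for eight of ten; this step, itself not counted, lies within that span. When a further step of the class is taken up, the barrier in the conductor-like model of acetonitrile less 0.7 kcal/mol serves as the estimate of the one in the SMD model of acetonitrile; the margin on that is 0.3 kcal/mol, the span's greatest distance from the median; the margin tells how well the one model's barrier can stand in for the other's, nothing on either model's accuracy. With this step's own numbers the rule reads 24.2 kcal/mol less 0.7 kcal/mol, or 23.5 kcal/mol, while the SMD model of acetonitrile gives 23.7 kcal/mol; the gap, 0.2 kcal/mol, lies inside the margin; without the 0.7 kcal/mol of the rule the gap is 0.5 kcal/mol. On the same geometries the more reliable ωB97M-V/def2-TZVP puts this step's gas-phase barrier 11.8 kcal/mol higher than B3LYP-D3(BJ)/def2-SVP does.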